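How do I read this step from its structures, and what does its barrier tell me about a further reaction of its class?

Look at the groups in `CCO[C@@H:5]1[CH:3]=[C:8](C)[O:1]1>>CCO/[CH:5]=[CH:3]\[C:8](C)=[O:1]`: C5 carries an ethoxy group and one hydrogen, C8 carries a methyl group, C3 carries one hydrogen, and O1 carries nothing beyond its two ring bonds.

The step drawn here, read from left to right, is a four-electron ring opening of a 2H-oxete.

The reactant holds a four-membered ring of three carbons and one oxygen, and its ring atoms run O1, C5, C3, C8 and back to O1. C3 and C8 share the double bond of the ring. C5 is the saturated ring carbon and bears two oxygens, O1 and the oxygen of the ethoxy group, and it is the one stereocentre in the drawing. C8 bears the methyl group and O1.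

Now compare the two sides. Four bonds change, and one of them breaks: O1-C5, which opens the ring. No new link appears between atoms, and the other three bonds stay as links and change their order. O1-C8 rises to a double bond. C3-C5 rises to a double bond. C8-C3 drops to a single bond. The four electrons of the step can be counted in two drawn pairs: the pair of O1-C5 and the second pair of the ring double bond.

The product is an open chain with two new double bonds: a ketone at C8, with O1 as its oxygen, and a carbon-carbon double bond at C3-C5, with the ethoxy group on C5. As drawn, the ethoxy group and C8 stand on the same side of that carbon-carbon double bond, and the stereocentre at C5 is gone.

Counted from the reactant at its lowest located minimum; in this class one molecule passes through the saddle point; all at B3LYP-D3(BJ)/def2-SVP, geometries and harmonic frequencies too, as an ideal gas at 298.15 K and 1 atm.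

From electronic to Gibbs free energy a barrier adds three changes: zero-point energy, thermal enthalpy, and entropy times minus the temperature.

The barrier goes from 17.3 kcal/mol in electronic energy to 16.0 kcal/mol in free energy: by -1.3 kcal/mol.

Over 212 counted reactions of the class: a median of -1.9 kcal/mol, -2.6 kcal/mol to -1.0 kcal/mol for four in five; here it lies inside that range.

What to try on a further reaction of the class: take off 1.9 kcal/mol, allow a margin of 0.9 kcal/mol; at least four cases in five stayed inside that.

What the median correction gives here, 15.4 kcal/mol, misses the computed 16.0 kcal/mol by 0.6 kcal/mol: inside the margin.

How often such an estimate holds was counted on some computed cases of the class; for further cases it may hold less often.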